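Bonds to account for in `C[N+:5](C)([CH2:9][C:4](N1CCCC1)=[CH2:2])[O-:7]>>C[N:5](C)[O:7][CH2:2][C:4](N1CCCC1)=[CH2:9]`: C2-O7 has to be made and C9-N5 has to be broken. As drawn, from left to right, this step is a [2,3]-Meisenheimer rearrangement of an allylic amine oxide.

The reactant is a neutral molecule with separated formal charges: N5 carries the plus charge, and O7, bonded to N5 alone, carries the minus charge. N5 has four substituents: O7, two methyl groups and the methylene carbon C9. C9 links N5 to C4. C4 has three partners: C9, the terminal methylene carbon C2 through a double bond, and the nitrogen of a saturated five-membered pyrrolidine ring. The reacting atoms run in one chain, O7, N5, C9, C4, C2, and the new bond joins the two ends of that chain. C2-C4 drops to a single bond, and C4-C9 rises to a double bond. The product `[CH2:9]=[C:4]([CH2:2][O:7][N:5](C)C)N1CCCC1` has no formal charges: O7 now bears C2, C2 is a methylene between O7 and C4, and C9 is the terminal methylene on C4.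

Harmonic frequencies, geometries and energies all come from B3LYP-D3(BJ)/def2-SVP, gas phase; both barriers are heights above the reactant at its lowest located minimum; throughout this class one molecule passes through the saddle point. Zero-point energy is what a molecule's vibrations keep at absolute zero; a barrier takes in its change from starting point to saddle point. -2.3 kcal/mol: that is the correction of this step, whose barrier is 16.4 kcal/mol in electronic energy and 14.1 kcal/mol with zero-point energy. The class is counted over 91 steps: their median correction is -1.5 kcal/mol, and four in five of them fall between -1.9 kcal/mol and -0.9 kcal/mol; the step told here lies under that range. An estimate for a further step of the class: its electronic barrier with 1.5 kcal/mol taken off, give or take 0.6 kcal/mol; at least four counted steps in five bear that out. Here: 14.9 kcal/mol with the median correction, 14.1 kcal/mol by the calculation: 0.8 kcal/mol apart, outside the margin. This step's electronic barrier is better taken from ωB97M-V/def2-TZVP, which on the same geometries gives 27.7 kcal/mol.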